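Notes to self on one step: `COC(=O)[C:8]1=[C:5](OC)[CH2:4][C:6](=O)[O:2][CH2:9]1>>COC(=O)[C:8]([C:5](OC)=[CH2:4])=[CH2:9].O=[C:6]=[O:2]`.

Two bonds have to break, C4-C6 and C9-O2, and no new bond forms between atoms that were apart. C4-C5 rises to a double bond, as does C8-C9, and O2-C6 rises to a double bond in the carbon dioxide that leaves. C5-C8 drops to a single bond. The reactant is a six-membered ring made of C8, C5, C4, C6, O2 and C9. The ester group stays on C8 and the methoxy group stays on C5. Cutting both bonds takes C6 and O2 out of the ring and leaves an open chain with C5 and C8 still joined.

The step drawn here, read from left to right, is a retro-hetero-Diels-Alder loss of carbon dioxide from a 3,6-dihydro-2-pyranone to a diene.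

The saddle point and the minima on both sides were optimised at B3LYP-D3(BJ)/def2-SVP in the gas phase, and the other levels here are single points on those structures. How high is the barrier to this ring opening? Does losing carbon dioxide cost energy or give it back? And how far do those two numbers differ from level to level?

Energies are given in electronic energy at B3LYP-D3(BJ)/def2-SVP in the gas phase, unless something else is named, and a barrier is counted from the reactant at its lowest located minimum. In the calculation, the saddle point stands at a 32.8 kcal/mol barrier in electronic energy above the reactant at its lowest located minimum at B3LYP-D3(BJ)/def2-SVP in the gas phase. For the whole step there is a reaction energy in electronic energy between the separate, relaxed molecules of the two sides at B3LYP-D3(BJ)/def2-SVP in the gas phase that comes to 2.0 kcal/mol.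

Now the single points, one level at a time. What does B3LYP/6-31G(d) give? The saddle point stands at a 32.8 kcal/mol barrier in electronic energy above the reactant at its lowest located minimum at B3LYP/6-31G(d)//B3LYP-D3(BJ)/def2-SVP in the gas phase. The whole step carries a reaction energy in electronic energy between the separate, relaxed molecules of the two sides at B3LYP/6-31G(d)//B3LYP-D3(BJ)/def2-SVP in the gas phase that comes to -0.7 kcal/mol. Going from B3LYP-D3(BJ)/def2-SVP to B3LYP/6-31G(d)//B3LYP-D3(BJ)/def2-SVP, in electronic energy in the gas phase, moves the barrier, counted from the reactant at its lowest located minimum, by 0.0 kcal/mol, which counts as about the same.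

And M06-2X/6-31G(d)? Computed this way, the saddle point stands at a 40.3 kcal/mol barrier in electronic energy above the reactant at its lowest located minimum at M06-2X/6-31G(d)//B3LYP-D3(BJ)/def2-SVP in the gas phase. The whole step carries a reaction energy in electronic energy between the separate, relaxed molecules of the two sides at M06-2X/6-31G(d)//B3LYP-D3(BJ)/def2-SVP in the gas phase that comes to 6.5 kcal/mol. Going from B3LYP-D3(BJ)/def2-SVP to M06-2X/6-31G(d)//B3LYP-D3(BJ)/def2-SVP, in electronic energy in the gas phase, raises the barrier, counted from the reactant at its lowest located minimum, by 7.5 kcal/mol. Outside that comparison, for steps of this kind the more reliable ωB97M-V/def2-TZVP puts the reaction energy about 6 kcal/mol lower than M06-2X/6-31G(d) does, which would make it about 0 kcal/mol for this step.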